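`CC[B:4](CC)[CH2:3][C:7](c1ccncc1)=[O:5]>>CC[B:4](CC)[O:5][C:7](c1ccncc1)=[CH2:3]`

`CC[B:4](CC)[CH2:3][C:7](C1OCCO1)=[O:5]>>CC[B:4](CC)[O:5][C:7](C1OCCO1)=[CH2:3]`

The two reactions drawn here belong to one class: read from left to right, each is a 1,3-shift of boron from carbon to oxygen in an alpha-boryl ketone.

The single change between the two structures is the group on C7: the 4-pyridyl member bears a 4-pyridyl group there, and the 1,3-dioxolan-2-yl member a 1,3-dioxolan-2-yl group. The 4-pyridyl group is a six-membered ring of five carbons and one nitrogen, attached through the carbon opposite the nitrogen. The 1,3-dioxolan-2-yl group is a five-membered ring of three carbons and two oxygens, attached through the carbon between the two oxygens. Each reactant is a ketone: C7 is the carbonyl carbon, double-bonded to O5 and single-bonded to the methylene carbon C3. C3 carries B4, and B4 bears two ethyl groups. In both members, B4-O5 forms and B4-C3 breaks. C3-C7 rises to a double bond, and C7-O5 drops to a single bond. The changed group sits directly on C7, the atom that links C3 to O5; C7 is at neither end of the bond that forms or the bond that breaks, and it is next to both C3 and O5. Each product is a diethylboron enolate with a terminal methylene at C3, and each keeps its group on C7 as drawn in the reactant.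

All barriers here are electronic energies from one level, B3LYP-D3(BJ)/def2-SVP; the geometries come from the gas phase for both media; the two barriers have the same kind of zero: the reactant at its lowest located minimum; at 1.0 kcal/mol or less a gap counts as too close to call.

In the gas phase, the 4-pyridyl member has a barrier of 9.0 kcal/mol and the 1,3-dioxolan-2-yl member one of 15.7 kcal/mol, a gap of 6.7 kcal/mol with the 4-pyridyl member as the lower.

In a conductor-like polarizable continuum model of toluene the calculation gives 10.0 kcal/mol for the 4-pyridyl member and 16.8 kcal/mol for the 1,3-dioxolan-2-yl member; the 4-pyridyl member's is the lower by 6.8 kcal/mol.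

Set against the gas phase, the conductor-like model of toluene moves the 4-pyridyl member's barrier by +1.0 kcal/mol and the 1,3-dioxolan-2-yl member's by +1.1 kcal/mol: the gap (the 1,3-dioxolan-2-yl member's barrier less the 4-pyridyl member's) goes from +6.7 kcal/mol to +6.8 kcal/mol and so moves by 0.1 kcal/mol.

With 30 pairs of 35 reactions of this class counted, a barrier's move has a median size of 0.5 kcal/mol, a gap's move one of 0.3 kcal/mol, and eight of ten gaps move by no more than 0.8 kcal/mol; of the 23 pairs whose gap is called in the gas phase, the order in the conductor-like model of toluene is the same in 22, the reverse in none and too close to call in 1; this pair is one of those counted.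

Turning to a further pair of the class, what the gap is in the gas phase serves as the estimate in the conductor-like model of toluene, and eight of ten stay within 0.8 kcal/mol of that; a barrier by itself moves by 0.5 kcal/mol in the median, more than a gap (0.3 kcal/mol) but less than twice as far; the 0.8 kcal/mol comes from the spread of the gaps' moves and says nothing of the error of the continuum model.

With 0.1 kcal/mol, the move of this pair's gap lies within the allowance of 0.8 kcal/mol; and the order stands: the lower barrier is the 4-pyridyl member's in the gas phase and in the conductor-like model of toluene.

How often such an estimate holds was counted on some computed cases of the class; for further cases it may hold less often.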